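`Br[C:6]([CH:1]=[CH2:4])=[CH2:8].C1CC1[CH:7]=[O:9]>>Br[C:6]1=[CH:1][CH2:4][O:9][C@@H:7](C2CC2)[CH2:8]1`

`Br[C:6]([CH:1]=[CH2:4])=[CH2:8].FC(F)(F)[CH:7]=[O:9]>>FC(F)(F)[C@@H:7]1[CH2:8][C:6](Br)=[CH:1][CH2:4][O:9]1`

Taken from left to right as drawn, the one reaction is a hetero-Diels-Alder reaction of a diene with a heterodienophile and so is the other.

Same in both, the cyclopropyl member and the trifluoromethyl member: the left-hand side holds a diene and an aldehyde, two separate molecules, and the right-hand side holds one molecule. The diene is a chain of four carbons, C8, C6, C1, C4, with bromine on C6; double bonds run from C8 to C6 and from C1 to C4. In the aldehyde, C7 carries a hydrogen and is doubly bonded to O9. On the right these atoms make up a six-membered ring of one oxygen and five carbons, running C6, C1, C4, O9, C7, C8 and back to C6. Note for later: the new bonds are C8-C7 and C4-O9, two bonds that the left-hand side lacks. C8-C6 drops to a single bond, C1-C4 drops to a single bond, and C7-O9 drops to a single bond. C6-C1 rises to a double bond. The one group that differs stands on C7: a cyclopropyl ring in the cyclopropyl member, a trifluoromethyl group in the trifluoromethyl member. On each side it sits directly on an atom whose bonds change: on the left on the aldehyde carbon, on the right on the ring carbon between O9 and C8.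

For both members the reaction energy is taken between the separate, relaxed molecules of the two sides, right-hand side less left-hand side; the four numbers rest on the structures optimised in the gas phase; lower means more negative or less positive, and a lower member is named only where the two differ by more than 1.0 kcal/mol; what is compared throughout is the electronic reaction energy at B3LYP-D3(BJ)/def2-SVP.

The reaction energies in the gas phase are -25.5 kcal/mol (the cyclopropyl member) and -36.6 kcal/mol (the trifluoromethyl member), so that the trifluoromethyl member lies 11.1 kcal/mol lower.

In a conductor-like polarizable continuum model of toluene the cyclopropyl member shows a reaction energy of -23.9 kcal/mol, the trifluoromethyl member one of -36.0 kcal/mol; the difference comes to 12.1 kcal/mol, and the lower value belongs to the trifluoromethyl member.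

The difference, the trifluoromethyl member's reaction energy less the cyclopropyl member's, is itself a reaction energy: that of a formal exchange, the trifluoromethyl member's reaction run forwards and the cyclopropyl member's run backwards.

As the medium changes, the cyclopropyl member's reaction energy shifts by +1.6 kcal/mol, the trifluoromethyl member's by +0.6 kcal/mol: the difference goes from -11.1 kcal/mol to -12.1 kcal/mol, a change of 1.0 kcal/mol.

The count for this class covers 479 pairs built from 470 reactions: 0.3 kcal/mol is the median size of a difference's change, 1.1 kcal/mol that of a reaction energy's shift; in eight pairs out of ten the change is 0.7 kcal/mol or less; a lower member can be named in the gas phase in 337 pairs: in the conductor-like model of toluene the same member is lower in 324, the other in none, and the call is too close in 13; this pair is part of that count.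

Looking ahead to the next pair of this class, carry the difference in the gas phase over unchanged; eight times out of ten the difference in the conductor-like model of toluene lies within 0.7 kcal/mol of that; of the 337 ranked pairs the ranking survives in 324; the 0.3 kcal/mol of a difference compares with 1.1 kcal/mol for a reaction energy on its own: at least double; what is measured is the change of medium, not the error of the continuum model.

In this pair the difference changes by 1.0 kcal/mol, outside the rule's 0.7 kcal/mol; the ranking is the same both times: the trifluoromethyl member lies lower in the gas phase and in the conductor-like model of toluene.

How often such an estimate holds was counted on some computed cases of the class; for further cases it may hold less often.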